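Structures first. Here is the step as drawn: `CC/[CH:8]=[N+:3](/C)[O-:5].CCC[CH:7]=[CH2:1]>>CCC[C@@H:7]1[O:5][N:3](C)[C@H:8](CC)[CH2:1]1`. I read the left partner atom by atom. C8 carries an ethyl group and one hydrogen. C8 is double-bonded to N3. N3 carries a methyl group and a formal positive charge. O5 sits on N3 and carries a formal negative charge. So C8, N3 and O5 make a chain of three atoms, and its two ends are C8 and O5. The partner is neutral overall.

Now the right partner. C7 carries a propyl group and one hydrogen. C1 is a methylene end with two hydrogens and no other group. C1 and C7 share a double bond. Neither partner has a ring.

As drawn, from left to right, this step is a 1,3-dipolar cycloaddition of a nitrone to an alkene.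

Now the product side. C8 is joined to C1, and O5 is joined to C7. Two bonds form: C8-C1 and O5-C7. The ring drawn in the product has five atoms: one oxygen, one nitrogen and three carbons. Three ring atoms come from the left partner: C8, N3 and O5. Two come from the right partner: C1 and C7. C8-N3 drops to a single bond. C1-C7 drops to a single bond. The ethyl group stays on C8, the propyl group stays on C7 and the methyl group stays on N3. The product carries no formal charges and has no double bond. The drawing marks C7 and C8 as stereocentres.

That is all the drawing gives me. The rest needs numbers, and I fix my terms now: energies are given in electronic energy at B3LYP-D3(BJ)/def2-SVP in the gas phase and a barrier is counted from the complex of the two partners, unless something else is named. In the same way, bond orders are Wiberg bond orders in the IAO basis and charges are IAO charges.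

I put my eye on C8 and C1, then on O5 and C7. 4% of the way along the stretch of the path in which the bonds change, the electronic energy at B3LYP-D3(BJ)/def2-SVP in the gas phase lies 5.7 kcal/mol above the complex of the two partners; C8-C1 measures 2.72 Å (bond order 0.06), O5-C7 measures 2.57 Å (0.06).

How high is the top of the climb? The calculation finds a barrier of 14.3 kcal/mol in electronic energy above the complex of the two partners at B3LYP-D3(BJ)/def2-SVP in the gas phase. Beside it stands a barrier of 17.8 kcal/mol in electronic energy above the complex of the two partners at ωB97M-V/def2-TZVP//B3LYP-D3(BJ)/def2-SVP in the gas phase.

Where does the transition state lie? 48% of the stretch of the path in which the bonds change lies before the transition state.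

And how far have the two forming bonds come there? Early or late is judged here by the bond orders: on average the two forming bonds have come 37% of their way at the transition state (early under 40%, late over 60%), which makes it early; the place on the way, in per cent of the stretch, is a second measure. The path has a single stage.

Now I return to C8 and C1, then to O5 and C7. 74% of the way along the stretch of the path in which the bonds change, the electronic energy at B3LYP-D3(BJ)/def2-SVP in the gas phase lies 3.7 kcal/mol above the complex of the two partners; C8-C1 measures 1.81 Å (bond order 0.79), O5-C7 measures 1.92 Å (0.63). At 74% of that stretch the path is not yet at its end: the energy there lies 27.5 kcal/mol above the minimum at the product end of the path. For the step I note a -23.8 kcal/mol reaction energy in electronic energy between the minima at the two ends of the path at B3LYP-D3(BJ)/def2-SVP in the gas phase.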